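The groups on the reacting atoms can be read directly from the drawn structures. In `Clc1ccc([C:4]#[N+:7][S-:5])cc1`, C4 carries a para-chlorophenyl group, a benzene ring with chlorine at the position opposite C4. The chain runs from C4 through N7 to S5, with a triple bond between C4 and N7, a formal positive charge on N7 and a formal negative charge on S5. S5, at the other end of the chain, carries no substituent. In `CC[C:2]#[CH:8]`, a chain of four carbons, the triple bond joins C2 and C8. C2 carries an ethyl group, and C8, the terminal carbon, carries a hydrogen.

Two bonds form in this step: C4-C2 joins the carbon bearing the para-chlorophenyl group to the carbon bearing the ethyl group, and S5-C8 joins the sulfur to the carbon bearing the hydrogen. C4-N7 and C2-C8, both drawn as triple bonds in the reactants, stand as ring bonds in the product. Every atom of the two reactants is kept.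

The product is an isothiazole, a five-membered ring of three carbons, one nitrogen and one sulfur. In `CC[c:2]1[c:4](-c2ccc(Cl)cc2)[n:7][s:5][cH:8]1`, the ring runs C2, C4, N7, S5, C8 and closes back to C2. The para-chlorophenyl group remains on C4, which now stands between N7 and C2. The ethyl group remains on C2, on the neighbouring ring carbon. The hydrogen remains on C8, which is bonded to S5 and C2. Nitrogen and sulfur stay bonded to each other, and the chlorine stays on its benzene ring.

For this reaction's class there is a card, counted over 59 reactions that we computed ourselves; as drawn, each is a 1,3-dipolar cycloaddition of a nitrile sulfide to an alkyne, and each has a path that joins its two ends; all of them vary in the group on the nitrile sulfide's carbon and in the group on the triple bond. A barrier counts from the separated molecules; all energies are electronic, at ωB97M-V/def2-TZVP//B3LYP-D3(BJ)/def2-SVP in the gas phase. Eight of ten barriers of the card lie between 5.0 kcal/mol and 13.3 kcal/mol; the median is 6.8 kcal/mol. As an estimate for a member left out, the median of the others has a mean absolute error of 3.2 kcal/mol; for 37% of the members it lies within two kcal/mol. Left out in its turn, this reaction is given 6.8 kcal/mol. The barrier from the calculation itself is 12.4 kcal/mol. That lies inside the span of the card's middle eight tenths. The estimate missed by 5.6 kcal/mol, too low; that is larger than the card's mean error of 3.2 kcal/mol. At the saddle point, C4-C2 measures 2.31 Å to 2.45 Å in eight of ten of the card's reactions, 2.40 Å by the card's estimate and 2.32 Å in the calculation; S5-C8 measures 2.55 Å to 2.75 Å in eight of ten of the card's reactions, 2.65 Å by the card's estimate and 2.67 Å in the calculation. Judged by how far the bond changes have come, the transition state is early.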